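`N#CC[C:9]1=[C:1](Cl)[CH2:7][C:5](=[O:4])[CH2:2]1`

In the step below, what stands on each side, and which bonds between the labelled atoms are gone or new?

Chlorine sits on C1 and a cyanomethyl group on C9, the two carbons of the ring double bond, and the methylene carbons C7 and C2 flank the carbonyl carbon C5 in the reaction `N#CC[C:9]1=[C:1](Cl)[CH2:7][C:5](=[O:4])[CH2:2]1>>N#CC[C:9]([C:1](Cl)=[CH2:7])=[CH2:2].[C-:5]#[O+:4]`. The step drawn here, read from left to right, is a cheletropic loss of carbon monoxide from a cyclic ketone to a diene. The reactant is a ketone with a five-membered ring that holds one carbon-carbon double bond. The product side has two molecules: the open-chain diene `N#CC[C:9]([C:1](Cl)=[CH2:7])=[CH2:2]` and carbon monoxide `[C-:5]#[O+:4]`, built from C5 and O4. Both bonds from C5 to its ring neighbours, C7-C5 and C2-C5, break, and C5 keeps O4 as its only partner. C7-C1 rises to a double bond and C9-C2 rises to a double bond, while C1-C9, the double bond of the ring, drops to a single bond. The C5-O4 double bond of the ketone is drawn as a triple bond in carbon monoxide, with a formal negative charge on C5 and a formal positive charge on O4. In the diene, C7 and C2 are the methylene ends, and C1 and C9 are its substituted inner carbons.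

Electronic energies in the gas phase are used throughout; one set of geometries, optimised at B3LYP-D3(BJ)/def2-SVP, serves both levels; reaction energies are differences between the separate, relaxed molecules of the two sides. At M06-2X/def2-TZVP this step's reaction energy is 24.3 kcal/mol; at ωB97M-V/def2-TZVP it is 26.0 kcal/mol; that is a shift of +1.7 kcal/mol. For this class (454 counted steps), the shift has its median at +1.8 kcal/mol; +1.0 kcal/mol to +2.6 kcal/mol holds eight of ten; this step is among those counted and lies inside that span. As to a further step of the class, the estimate of the reaction energy at ωB97M-V/def2-TZVP is the value at M06-2X/def2-TZVP plus 1.8 kcal/mol, usually to within 0.8 kcal/mol (how far that span reaches from its median); it is the shift's spread that the margin measures: how near either level comes to the true value is another matter. Worked on this step, 24.3 kcal/mol plus 1.8 kcal/mol makes 26.1 kcal/mol, against 26.0 kcal/mol at ωB97M-V/def2-TZVP, 0.1 kcal/mol away, inside the margin.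

How often such an estimate holds was counted on some computed cases of the class; for further cases it may hold less often.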